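What changes in the step `c1c(cccc1[CH:1]=[O:6])-c1ccc(cc1)-c1nc(C)sc1C.C1(=C(C)N([C:4]N1C)C)C.CO>>c1(-c2ccc(-c3cccc(c3)[C@H:1]([c:4]3[n+](c(C)c(n3C)C)C)[O-:6])cc2)c(C)sc(C)n1.CO`, what does its transition state look like, and how high is its barrier?

C1 is the aldehyde carbon of the substrate, and it carries O6, one hydrogen and a benzene ring. That ring bears a second benzene ring at its meta position. The para position of the second ring holds a thiazole ring with two methyl groups. The tetramethylimidazolylidene is a five-membered ring with two nitrogens. C4 lies between these nitrogens, and each nitrogen carries a methyl group. The two other ring carbons each carry a methyl group too. Methanol appears unchanged on both sides of the drawing. The new bond C1-C4 forms, and C1-O6 becomes single. In the product, O6 bears a formal negative charge and a ring nitrogen bears a formal positive charge.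

The drawing shows an addition of an N-heterocyclic carbene to an aldehyde, with methanol beside the oxygen.

The forecaster was shown the structures, the bonds that change, the method and the questions, but no number. The forecaster reasoned that the four methyl groups would push density into the ring. It expected the ring to accommodate the positive charge well. The forecaster judged that C1 should react much like the carbon of an ordinary aryl aldehyde. In the gas phase the main cost should be charge separation. The forecaster reasoned that methanol beside O6 would offset much of that cost. It expected the free-energy barrier to lie above the electronic one because the partners should lose soft modes on tightening. The forecaster reasoned that charge must build substantially before methanol could stabilize it. It expected the transition state to be not very early and C1-C4 to be partly developed.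

Now the transition state, beginning with the forming bond. The computed structure has a C1-C4 separation of 2.21 Å in the transition state, beside a C1-C4 separation of 1.52 Å at the end of the path. The blind guess of 2.05 Å for C1-C4 at the saddle proved 0.16 Å too short.

How far have the bonds changed at this saddle point? Wiberg bond orders stem from GFN2-xTB. The saddle point shows a bond order of 0.30 for C1-C4 at the saddle point and a bond order of 1.63 for C1-O6.

How high is the barrier? The zero is the minimum on the reactant side, with gas-phase free energy (Grimme's treatment of low modes, at 298 K and 1 atm); in that minimum the molecules form one complex. Behind energies and coordinates stands a neural network potential named OrbMol v2. The potential imitates ωB97M-V/def2-TZVPD. Every electronic energy holds a correction from a small network taught on similar steps at the potential's target DFT level. This step has a barrier of 5.9 kcal/mol. The blind guess of 9.0 kcal/mol for the barrier ended up 3.1 kcal/mol too high. One conformer and arrangement of the partners was followed, and a lower one may exist.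

For the product side, the computation gives a -6.8 kcal/mol reaction energy between the path's two minima, the products staying together as one complex. A hydrogen bond that is not drawn joins a hydroxyl hydrogen of the methanol to O6 at all three points. The thermal terms were taken from the potential without the correction.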